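`CO[C:5]([CH:3]=[CH2:2])=[CH2:7].N#C[C:9](C#N)=[CH2:6]`

A methoxy group sits on C5 of one molecule, and two cyano groups sit on C9 of the other: `CO[C:5]([CH:3]=[CH2:2])=[CH2:7].N#C[C:9](C#N)=[CH2:6]>>CO[C:5]1=[CH:3][CH2:2][CH2:6][C:9](C#N)(C#N)[CH2:7]1`. C5 also bears the methylene end C7 and links through C3 to the methylene end C2, while C6 is the bare methylene end beside C9. Two bonds form, C2-C6 and C7-C9, and a ring of six carbon atoms closes. C3-C5 rises to a double bond, while C2-C3, C5-C7 and C6-C9 drop to single bonds. The step drawn here, read from left to right, is a Diels-Alder reaction.

How high should the climb be, and how much energy should the step release? The forecaster reasoned that three pi bonds would give way to two sigma bonds and one pi bond. It expected a strongly exothermic step from that exchange. The methoxy group should raise the occupied frontier orbital of its molecule. The cyano groups should lower the empty frontier orbital of theirs. The forecaster concluded that the small gap between these orbitals would give a low barrier.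

What is the height of the saddle point? The setting, unless another is named: electronic energy, ωB97M-V/def2-TZVP//B3LYP-D3(BJ)/def2-SVP, the gas phase, with a barrier measured from the separated molecules. The calculation finds a barrier that comes to 14.6 kcal/mol in electronic energy above the separated molecules at ωB97M-V/def2-TZVP//B3LYP-D3(BJ)/def2-SVP in the gas phase. The blind forecast of 8.0 kcal/mol for the barrier in electronic energy above the separated molecules at ωB97M-V/def2-TZVP//B3LYP-D3(BJ)/def2-SVP in the gas phase proved 6.6 kcal/mol too low.

What happens to that height when the kind of energy changes? Zero-point energy is the vibrational energy that a molecule keeps even in its lowest state. Taking it in brings a barrier that comes to 16.1 kcal/mol in electronic energy with zero-point energy above the separated molecules at ωB97M-V/def2-TZVP//B3LYP-D3(BJ)/def2-SVP in the gas phase. Enthalpy comes next, with a barrier that comes to 15.5 kcal/mol in enthalpy above the separated molecules at ωB97M-V/def2-TZVP//B3LYP-D3(BJ)/def2-SVP in the gas phase. The step to free energy brings a barrier that comes to 28.9 kcal/mol in free energy (harmonic, 1 atm) above the separated molecules at ωB97M-V/def2-TZVP//B3LYP-D3(BJ)/def2-SVP in the gas phase. A second treatment of the low modes yields a barrier that comes to 29.4 kcal/mol in free energy (low modes after Grimme, 1 atm) above the separated molecules at ωB97M-V/def2-TZVP//B3LYP-D3(BJ)/def2-SVP in the gas phase. Changing the standard state yields a barrier that comes to 27.0 kcal/mol in free energy (harmonic, 1 M) above the separated molecules at ωB97M-V/def2-TZVP//B3LYP-D3(BJ)/def2-SVP in the gas phase. The second low-mode treatment at that standard state yields a barrier that comes to 27.5 kcal/mol in free energy (low modes after Grimme, 1 M) above the separated molecules at ωB97M-V/def2-TZVP//B3LYP-D3(BJ)/def2-SVP in the gas phase.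

How far does the level of theory move the barrier? The same geometries serve for every level. With the saddle point and the minima on both sides kept as optimised at B3LYP-D3(BJ)/def2-SVP, the barrier in electronic energy above the separated molecules in the gas phase comes to 6.8 kcal/mol at B3LYP-D3(BJ)/def2-SVP, 15.0 kcal/mol at B3LYP/6-31G(d), 10.0 kcal/mol at B3LYP-D3(BJ)/def2-TZVP, 12.2 kcal/mol at ωB97X-D/6-311+G(d,p) and 14.6 kcal/mol at ωB97M-V/def2-TZVP. Three shifts start from the level of the geometries. Going from B3LYP-D3(BJ)/def2-SVP to B3LYP/6-31G(d)//B3LYP-D3(BJ)/def2-SVP, in electronic energy in the gas phase, raises the barrier, counted from the separated molecules, by 8.2 kcal/mol. Next, going from B3LYP-D3(BJ)/def2-SVP to B3LYP-D3(BJ)/def2-TZVP//B3LYP-D3(BJ)/def2-SVP, in electronic energy in the gas phase, raises the barrier, counted from the separated molecules, by 3.2 kcal/mol. Finally, going from B3LYP-D3(BJ)/def2-SVP to ωB97X-D/6-311+G(d,p)//B3LYP-D3(BJ)/def2-SVP, in electronic energy in the gas phase, raises the barrier, counted from the separated molecules, by 5.4 kcal/mol.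

What does a solvent continuum do? Going from the gas phase to a conductor-like polarizable continuum model of acetonitrile at B3LYP-D3(BJ)/def2-SVP, in electronic energy, moves the barrier, counted from the separated molecules, by 0.9 kcal/mol: the two values count as about the same. In the same solvent, going from the gas phase to the SMD (solvation model based on density) continuum model of acetonitrile at B3LYP-D3(BJ)/def2-SVP, in electronic energy, lowers the barrier, counted from the separated molecules, by 1.9 kcal/mol. For the second solvent, going from the gas phase to a conductor-like polarizable continuum model of toluene at B3LYP-D3(BJ)/def2-SVP, in electronic energy, moves the barrier, counted from the separated molecules, by 0.5 kcal/mol: the two values count as about the same. Next, going from the gas phase to the SMD (solvation model based on density) continuum model of toluene at B3LYP-D3(BJ)/def2-SVP, in electronic energy, moves the barrier, counted from the separated molecules, by 0.9 kcal/mol: the two values count as about the same.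

Where does the step lead? The path shows a reaction energy that comes to -29.2 kcal/mol in electronic energy between the minima at the two ends of the path at B3LYP-D3(BJ)/def2-SVP in the gas phase. It also shows a reaction energy that comes to -32.9 kcal/mol in electronic energy between the minima at the two ends of the path at ωB97M-V/def2-TZVP//B3LYP-D3(BJ)/def2-SVP in the gas phase. The step has a reaction energy that comes to -47.8 kcal/mol in electronic energy between the separate, relaxed molecules of the two sides at ωB97M-V/def2-TZVP//B3LYP-D3(BJ)/def2-SVP in the gas phase. The blind forecast of -40.0 kcal/mol for the reaction energy in electronic energy between the separate, relaxed molecules of the two sides at ωB97M-V/def2-TZVP//B3LYP-D3(BJ)/def2-SVP in the gas phase proved 7.8 kcal/mol too high.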